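`Fc1cccc([N:4]=[N+:3]=[N-:5])c1.CN(C)[CH:7]=[CH2:9]`

I begin with the atoms that will react. N4 carries an aryl ring, with a fluorine meta to the point of attachment. N3 is the central nitrogen of the azide chain, and N5 is its end, with nothing else attached. In the other molecule, C7 carries the dimethylamino group and C9 is a methylene end with hydrogens only. Written out, the step is `Fc1cccc([N:4]=[N+:3]=[N-:5])c1.CN(C)[CH:7]=[CH2:9]>>CN(C)[C@@H:7]1[N:4](c2cccc(F)c2)[N:3]=[N:5][CH2:9]1`.

The step drawn here, read from left to right, is a 1,3-dipolar cycloaddition of an azide to an alkene.

Now I read off the bonds. Two bonds form: N4-C7 and N5-C9. C7-C9 drops to a single bond. N4-N3 drops to a single bond as well. The aryl ring ends up on N4, next to C7 with its dimethylamino group. At the saddle point the reacting atoms form a ring of five atoms.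

Next I fix the structures. The saddle point and the minima on both sides were optimised at B3LYP-D3(BJ)/def2-SVP. I keep those structures throughout, and every other level is a single point on them. That leaves three questions. How high is the saddle point? What does the reaction energy come to? How far do these numbers differ from level to level?

The level is B3LYP-D3(BJ)/def2-SVP in the gas phase, the energies are given in electronic energy and a barrier is counted from the separated molecules, unless something else is named.

I start at the level of the structures. The calculation gives a barrier of 6.1 kcal/mol in electronic energy above the separated molecules at B3LYP-D3(BJ)/def2-SVP in the gas phase. For the whole step I write down a reaction energy that comes to -25.5 kcal/mol in electronic energy between the separate, relaxed molecules of the two sides at B3LYP-D3(BJ)/def2-SVP in the gas phase.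

Now the dispersion term, which I take out of the energy next. At B3LYP-D3(BJ)/def2-SVP, in electronic energy, the D3(BJ) dispersion term lowers the barrier, counted from the separated molecules, by 7.1 kcal/mol. With the term left out, I note a barrier of 13.2 kcal/mol in electronic energy above the separated molecules at B3LYP/def2-SVP//B3LYP-D3(BJ)/def2-SVP in the gas phase. The step as a whole comes to a reaction energy that comes to -17.0 kcal/mol in electronic energy between the separate, relaxed molecules of the two sides at B3LYP/def2-SVP//B3LYP-D3(BJ)/def2-SVP in the gas phase.

I move on to another functional and another basis set, with the same structures underneath. Here the saddle point stands at a barrier of 8.8 kcal/mol in electronic energy above the separated molecules at PBE0-D3(BJ)/def2-TZVP//B3LYP-D3(BJ)/def2-SVP in the gas phase. The two ends of the step are separated by a reaction energy that comes to -27.8 kcal/mol in electronic energy between the separate, relaxed molecules of the two sides at PBE0-D3(BJ)/def2-TZVP//B3LYP-D3(BJ)/def2-SVP in the gas phase. I set this beside my starting level: going from B3LYP-D3(BJ)/def2-SVP to PBE0-D3(BJ)/def2-TZVP//B3LYP-D3(BJ)/def2-SVP, in electronic energy in the gas phase, raises the barrier, counted from the separated molecules, by 2.7 kcal/mol.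

Then a third functional, back on the basis set I began with. I write down a barrier of 10.2 kcal/mol in electronic energy above the separated molecules at ωB97X-D/def2-SVP//B3LYP-D3(BJ)/def2-SVP in the gas phase. Beside it goes a reaction energy that comes to -32.9 kcal/mol in electronic energy between the separate, relaxed molecules of the two sides at ωB97X-D/def2-SVP//B3LYP-D3(BJ)/def2-SVP in the gas phase. Against my starting level, going from B3LYP-D3(BJ)/def2-SVP to ωB97X-D/def2-SVP//B3LYP-D3(BJ)/def2-SVP, in electronic energy in the gas phase, raises the barrier, counted from the separated molecules, by 4.1 kcal/mol.

One change remains. I keep this third functional and replace the basis set alone. The saddle point now comes out with a barrier of 13.5 kcal/mol in electronic energy above the separated molecules at ωB97X-D/def2-TZVP//B3LYP-D3(BJ)/def2-SVP in the gas phase. For the whole step I note a reaction energy that comes to -26.2 kcal/mol in electronic energy between the separate, relaxed molecules of the two sides at ωB97X-D/def2-TZVP//B3LYP-D3(BJ)/def2-SVP in the gas phase. The last entry against my starting level is this: going from B3LYP-D3(BJ)/def2-SVP to ωB97X-D/def2-TZVP//B3LYP-D3(BJ)/def2-SVP, in electronic energy in the gas phase, raises the barrier, counted from the separated molecules, by 7.4 kcal/mol.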